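Start at the reactant end of the path, where every bond still stands as drawn on the left of this scheme: `COc1ccc([C:3]#[N+:1][S-:6])cc1.C[C:7]1=[CH:2]C1>>COc1ccc([C:3]2=[N:1][S:6][C@@H:2]3C[C@:7]23C)cc1`. The step drawn here, read from left to right, is a 1,3-dipolar cycloaddition of a nitrile sulfide to an alkene.

What has to be known first is what the drawing itself says. The first molecule, `COc1ccc([C:3]#[N+:1][S-:6])cc1`, has a benzene ring bearing a methoxy group, and that ring carries C3. C3 is triply bonded to N1, and N1 is bonded to S6, with a formal positive charge on N1 and a formal negative charge on S6. The second molecule, `C[C:7]1=[CH:2]C1`, is a three-membered ring of C7, C2 and a methylene. C7 and C2 are joined by a double bond, and C7 bears a methyl group.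

Now compare the two sides of the scheme. Two bonds form, C3-C7 and S6-C2. C7-C2 drops to a single bond. C3-N1 is drawn as a triple bond on the left and as a double bond on the right. The product, `COc1ccc(C2=NS[C@@H]3C[C@]23C)cc1`, has a five-membered ring fused to a three-membered ring.

A drawing gives neither a height nor a timing, and those are the open matters. Where on the path does the transition state lie? How high does it stand? And do C3-C7 and S6-C2 change together or one after the other?

A number is worth something only once its terms are fixed. Here energies are given in electronic energy at B3LYP-D3(BJ)/def2-SVP in the gas phase, unless something else is named, and a barrier is counted from the complex of the two partners. For the bonds, bond orders are Wiberg bond orders in the IAO basis.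

Take the location of the saddle point, then. The transition state comes at 26% of the stretch of the path in which the bonds change. What does that place amount to for the bonds as a whole? Judged by how far the bond changes have come, the transition state is early.

A claim like that needs distances behind it. At the saddle point, the atoms to look at are the two pairs that are to become C3-C7 and S6-C2, and the energy belongs beside them. At 26% of the stretch of the path in which the bonds change the electronic energy at B3LYP-D3(BJ)/def2-SVP in the gas phase is 10.5 kcal/mol above the complex of the two partners, with C3-C7 at 2.39 Å (bond order 0.19), S6-C2 at 2.73 Å (0.22).

How do the two new bonds compare at this point? At the transition state, S6-C2 and C3-C7 are about equally far along.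

What about the height, and what does a second method make of it? The calculation finds a 10.5 kcal/mol barrier in electronic energy above the complex of the two partners at B3LYP-D3(BJ)/def2-SVP in the gas phase. Beside it stands a 12.9 kcal/mol barrier in electronic energy above the complex of the two partners at ωB97M-V/def2-TZVP//B3LYP-D3(BJ)/def2-SVP in the gas phase.

A single point on the path cannot answer the question of timing, so the sceptic asks for the whole stretch. At what place does each of the two new bonds reach its midpoint? C3-C7 is half changed at 46% of the stretch of the path in which the bonds change, and S6-C2 is half changed at 47% of that stretch.

How many stages does the path have, then? The path runs in one stage.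

There remains the part of the stretch beyond those midpoints. The same two pairs of atoms are the ones to read again, now with the energy of the new position beside them. At 76% of the stretch of the path in which the bonds change the electronic energy at B3LYP-D3(BJ)/def2-SVP in the gas phase is 25.8 kcal/mol below the complex of the two partners, with C3-C7 at 1.68 Å (bond order 0.88), S6-C2 at 2.32 Å (0.78). The point at 76% of that stretch is not the path's end: its energy stands 33.2 kcal/mol above the minimum at the product end of the path. The step has a reaction energy of -59.0 kcal/mol in electronic energy between the minima at the two ends of the path at B3LYP-D3(BJ)/def2-SVP in the gas phase. B3LYP-D3(BJ)/def2-SVP puts this step's reaction energy too high: on the same geometries ωB97M-V/def2-TZVP gives -69.3 kcal/mol.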